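`CC[N:1]=[N+:3]=[N-:8].C1COC(C[C:5]#[CH:2])O1>>CC[n:1]1[n:3][n:8][cH:2][c:5]1CC1OCCO1`

`CC[N:1]=[N+:3]=[N-:8].COC(=O)CC[C:5]#[CH:2]>>CC[n:1]1[n:3][n:8][cH:2][c:5]1CCC(=O)OC`

The two reactions shown share their class: either one, taken from left to right as drawn, is a 1,3-dipolar cycloaddition of an azide to an alkyne.

The 1,3-dioxolan-2-yl member and the (methoxycarbonyl)methyl member share one left-hand partner, ethyl azide, a chain of N1, N3 and N8 with the ethyl group on N1. The second left-hand partner in each is a terminal alkyne: C2 carries hydrogen, and C5 carries a methylene carbon. The right-hand side of each is a single molecule. It has two bonds that the left-hand side lacks, N1-C5 and N8-C2, and these close a five-membered ring of N1, N3, N8, C2 and C5. No bond is drawn as broken. Gone from the drawing are the triple bond between C5 and C2 and the double bonds of the azide chain; those atom pairs stay joined as ring neighbours. The one changed group hangs on the methylene carbon attached to C5. The 1,3-dioxolan-2-yl member has there a five-membered ring with two oxygens, joined through the carbon between them. The (methoxycarbonyl)methyl member has a second methylene carrying a methyl ester. On both sides, this group stands two bonds from C5, on the methylene next to that atom, and its own atoms have no bond that changes.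

The four reaction energies are electronic energies, computed for the gas phase; one definition serves both members: right-hand side less left-hand side, taken between the separate, relaxed molecules of the two sides; reactants and products keep the structures optimised at B3LYP-D3(BJ)/def2-SVP, at whichever level their energy is computed; lower means more negative or less positive, and a lower member is named only where the two differ by more than 1.0 kcal/mol. The 1,3-dioxolan-2-yl member has a reaction energy of -79.2 kcal/mol at B3LYP-D3(BJ)/def2-SVP, the (methoxycarbonyl)methyl member one of -77.2 kcal/mol: a difference of 2.0 kcal/mol, and the 1,3-dioxolan-2-yl member lies lower. At B3LYP-D3(BJ)/def2-TZVP the 1,3-dioxolan-2-yl member shows a reaction energy of -69.9 kcal/mol, the (methoxycarbonyl)methyl member one of -68.3 kcal/mol, so that the 1,3-dioxolan-2-yl member lies 1.6 kcal/mol lower. The difference, the (methoxycarbonyl)methyl member's reaction energy less the 1,3-dioxolan-2-yl member's, is itself a reaction energy: that of a formal exchange, the (methoxycarbonyl)methyl member's reaction run forwards and the 1,3-dioxolan-2-yl member's run backwards. Putting B3LYP-D3(BJ)/def2-TZVP in place of B3LYP-D3(BJ)/def2-SVP shifts the 1,3-dioxolan-2-yl member's reaction energy by +9.3 kcal/mol and the (methoxycarbonyl)methyl member's by +8.9 kcal/mol: the difference goes from +2.0 kcal/mol to +1.6 kcal/mol, a change of 0.4 kcal/mol. The count for this class covers 420 pairs built from 327 reactions: one reaction energy shifts by 8.3 kcal/mol and a pair's difference by 0.5 kcal/mol (median sizes); in eight pairs out of ten the difference changes by 0.9 kcal/mol at most; 264 pairs can be ranked at B3LYP-D3(BJ)/def2-SVP, and at B3LYP-D3(BJ)/def2-TZVP the ranking is unchanged in 236, reversed in none and lost, as too close, in 28; this pair was itself counted. Looking ahead to the next pair of this class, take the difference as it stands at B3LYP-D3(BJ)/def2-SVP and use that value at B3LYP-D3(BJ)/def2-TZVP: eight pairs out of ten stay within 0.9 kcal/mol; of the 264 ranked pairs the ranking survives in 236; single reaction energies are shifted at least twice as much, 8.3 kcal/mol against 0.5 kcal/mol in the median; the counts compare one setting with the other and give no verdict on either level. In this pair the difference changes by 0.4 kcal/mol, within the rule's 0.9 kcal/mol; and the 1,3-dioxolan-2-yl member keeps the lower reaction energy from B3LYP-D3(BJ)/def2-SVP to B3LYP-D3(BJ)/def2-TZVP.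

How often such an estimate holds was counted on some computed cases of the class; for further cases it may hold less often.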